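Take the drawing first: `C[Si](C)(C)Oc1cc[c:9]([N:1]=[N+:6]=[N-:2])[n:3]c1>>C[Si](C)(C)Oc1cc[c:9]2[n:1][n:6][n:2][n:3]2c1`. On the left, C9 of a pyridine ring carries the azide group through N1, the ring nitrogen N3 stands next to C9, and N2 is the open end of the azide. A trimethylsilyloxy group sits on a ring carbon, with one further ring carbon between that carbon and N3, so it stands on none of the reacting atoms. On the right, N3-N2 is the new bond, and nothing breaks. The product carries a five-membered ring fused to the six-membered ring.

The step drawn here, read from left to right, is an azide-tetrazole ring closure.

What has to be paid for this closure, and what comes back? The forecaster reasoned that the cost would lie in bending the azide from its straight line and in giving up its cumulated bonding. It expected the new tetrazole ring to repay part of that cost. The forecaster mistakenly argued that the silyloxy group, which is in fact meta to N3 and so cannot donate to it by resonance, should push electron density through the ring and make N3 a better donor toward N2. It thought that this should bring the barrier somewhat under that of the unsubstituted parent. The forecaster judged that the closed form should lie slightly under the open azide in the parent, and that the silyloxy group should push the balance further toward the closed form.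

Two things have to be known: how high the saddle point stands, and where the step ends. High in which sense? The level is ωB97M-V/def2-TZVP//B3LYP-D3(BJ)/def2-SVP in the gas phase and the energies are given in electronic energy, unless something else is named; a barrier is counted from the reactant at its lowest located minimum. For the bare electronic energy, the calculation finds a barrier of 20.4 kcal/mol in electronic energy above the reactant at its lowest located minimum at ωB97M-V/def2-TZVP//B3LYP-D3(BJ)/def2-SVP in the gas phase. The blind forecast of 22.0 kcal/mol for the barrier in electronic energy above the reactant at its lowest located minimum at ωB97M-V/def2-TZVP//B3LYP-D3(BJ)/def2-SVP in the gas phase was 1.6 kcal/mol too high, which counts as a hit.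

Does that figure depend on leaving out the vibrations? With zero-point energy included, the step has a barrier of 19.8 kcal/mol in electronic energy with zero-point energy above the reactant at its lowest located minimum at ωB97M-V/def2-TZVP//B3LYP-D3(BJ)/def2-SVP in the gas phase.

The enthalpy of activation is the heat that must be taken up, at constant pressure, to carry the reactant to the saddle point. As an enthalpy, the step has a barrier of 19.2 kcal/mol in enthalpy above the reactant at its lowest located minimum at ωB97M-V/def2-TZVP//B3LYP-D3(BJ)/def2-SVP in the gas phase. Going from electronic energy to enthalpy at B3LYP-D3(BJ)/def2-SVP in the gas phase lowers the barrier, counted from the reactant at its lowest located minimum, by 1.1 kcal/mol.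

What about free energy? In its harmonic form, the step has a barrier of 20.5 kcal/mol in free energy (harmonic, 1 atm) above the reactant at its lowest located minimum at ωB97M-V/def2-TZVP//B3LYP-D3(BJ)/def2-SVP in the gas phase. Going from electronic energy to free energy (harmonic, 1 atm) at B3LYP-D3(BJ)/def2-SVP in the gas phase moves the barrier, counted from the reactant at its lowest located minimum, by 0.2 kcal/mol, which counts as about the same. Does the treatment of the low modes matter? After Grimme, the step has a barrier of 20.4 kcal/mol in free energy (low modes after Grimme, 1 atm) above the reactant at its lowest located minimum at ωB97M-V/def2-TZVP//B3LYP-D3(BJ)/def2-SVP in the gas phase. And the standard state? Taken to the molar standard state, the harmonic treatment gives a barrier of 20.5 kcal/mol in free energy (harmonic, 1 M) above the reactant at its lowest located minimum at ωB97M-V/def2-TZVP//B3LYP-D3(BJ)/def2-SVP in the gas phase. The treatment after Grimme then gives a barrier of 20.4 kcal/mol in free energy (low modes after Grimme, 1 M) above the reactant at its lowest located minimum at ωB97M-V/def2-TZVP//B3LYP-D3(BJ)/def2-SVP in the gas phase.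

Where does the step end? The step closes with a reaction energy of -4.7 kcal/mol in electronic energy between the minima at the two ends of the path at ωB97M-V/def2-TZVP//B3LYP-D3(BJ)/def2-SVP in the gas phase. The same path carries a reaction energy of 1.2 kcal/mol in electronic energy between the minima at the two ends of the path at B3LYP-D3(BJ)/def2-SVP in the gas phase. The two sides have a reaction energy of -4.7 kcal/mol in electronic energy between the separate, relaxed molecules of the two sides at ωB97M-V/def2-TZVP//B3LYP-D3(BJ)/def2-SVP in the gas phase. The blind forecast of -5.0 kcal/mol for the reaction energy in electronic energy between the separate, relaxed molecules of the two sides at ωB97M-V/def2-TZVP//B3LYP-D3(BJ)/def2-SVP in the gas phase was 0.3 kcal/mol too low, which counts as a hit.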